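`FC(F)(F)[C:3]([CH:6]=[CH2:8])=[CH2:1].Fc1c(F)c(F)c(C[CH:5]=[O:9])c(F)c1F`

Start with what varies and what stays fixed. One position changes in this series: the group on C3 of the diene. Four groups are tried there: trifluoromethyl, methyl, fluoro and chloro. The other molecule is the same each time, an aldehyde whose carbonyl carbon C5 carries a methylene linked to a ring with five fluorine atoms. For the trifluoromethyl member the reaction is drawn as `FC(F)(F)[C:3]([CH:6]=[CH2:8])=[CH2:1].Fc1c(F)c(F)c(C[CH:5]=[O:9])c(F)c1F>>Fc1c(F)c(F)c(C[C@@H:5]2[CH2:1][C:3](C(F)(F)F)=[CH:6][CH2:8][O:9]2)c(F)c1F`. The other three dienes are `C=CC(=C)C` for methyl, `C=CC(=C)F` for fluoro and `C=CC(=C)Cl` for chloro.

What do all four share? Two bonds form, C1-C5 and C8-O9, and in each member the reacting atoms form a ring of six atoms at the transition state. Read from the drawing, C5-O9 drops to a single bond, as do C1-C3 and C6-C8, while C3-C6 rises to a double bond. The varied group stays on C3 in the product.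

Where does the variation sit relative to the reacting atoms? C3 takes part in neither new bond. It is joined directly to C1 and lies two bonds from C8. As drawn, the groups fall into two pairs: methyl and trifluoromethyl reach C3 through a carbon atom, fluoro and chloro through a halogen atom bonded straight to it.

What has to be known now is how high the climb is for each member, and whether those pairs show up in it. One convention first: here the level is ωB97M-V/def2-TZVP//B3LYP-D3(BJ)/def2-SVP in the gas phase, energies are told in electronic energy and a barrier is measured from the separated molecules, save where something else is named. Each member's transition state is the exo one; the endo paths are not compared here. Take the pair bonded through carbon: the barrier in electronic energy above the separated molecules at ωB97M-V/def2-TZVP//B3LYP-D3(BJ)/def2-SVP in the gas phase for the trifluoromethyl member, 25.0 kcal/mol, and that for the methyl member, 25.8 kcal/mol, are about the same. For the pair bonded through a halogen atom, the barrier in electronic energy above the separated molecules at ωB97M-V/def2-TZVP//B3LYP-D3(BJ)/def2-SVP in the gas phase for the fluoro member, 24.7 kcal/mol, and that for the chloro member, 24.9 kcal/mol, are about the same. Across the four members the calculation finds a range of 1.1 kcal/mol between the lowest and the highest value of the barrier in electronic energy above the separated molecules at ωB97M-V/def2-TZVP//B3LYP-D3(BJ)/def2-SVP in the gas phase in the series. Beside it stands a range of 2.0 kcal/mol between the lowest and the highest value of the barrier in electronic energy above the separated molecules at B3LYP-D3(BJ)/def2-SVP in the gas phase in the series.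

Which other quantity changes from member to member along with the barrier? Take the reaction energy alone. In rising order of the reaction energy in electronic energy between the separate, relaxed molecules of the two sides at ωB97M-V/def2-TZVP//B3LYP-D3(BJ)/def2-SVP in the gas phase: the trifluoromethyl member, -31.7 kcal/mol; the chloro member, -30.0 kcal/mol; the fluoro member, -28.9 kcal/mol, and the methyl member, -28.2 kcal/mol, about the same.

Does the geometry of the saddle point differ between members? Take C8-O9 alone: in rising order of the length of C8-O9 at the transition state: the chloro member, 2.04 Å, and the fluoro member, 2.04 Å, and the trifluoromethyl member, 2.04 Å, about the same; the methyl member, 2.09 Å. And the other new bond? The optimised structures show a C1-C5 distance of 2.06 Å at the transition state of the methyl member and a C1-C5 distance of 2.07 Å at the transition state of the trifluoromethyl member. The halogen pair shows a C1-C5 distance of 2.07 Å at the transition state of the fluoro member and a C1-C5 distance of 2.07 Å at the transition state of the chloro member.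

How far along the path does each saddle point stand, and where does the charge sit? A word on terms is needed here: the bond orders are of Wiberg's kind, in the IAO basis and the charges are IAO charges, at B3LYP-D3(BJ)/def2-SVP. The transition state of the methyl member is early, while the transition state of the trifluoromethyl member is central. For the two halogen members, the transition state of the fluoro member is central and the transition state of the chloro member is central.

One atom remains to ask about: what charge does C1, the neighbour of the varied position, carry in each member? The carbon-bonded pair shows C1 with a charge of -0.28 e at the transition state of the trifluoromethyl member and C1 with a charge of -0.30 e at the transition state of the methyl member. The halogen-bonded pair shows C1 with a charge of -0.32 e at the transition state of the chloro member and C1 with a charge of -0.35 e at the transition state of the fluoro member.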